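At the reactant end of the path, before any bond has started to change, there are two separate molecules, an azimine and an alkyne. With labels on the reacting atoms, the step is written `C/[N:7]=[N+:4](\C)[N-:6]c1ccc(Br)cc1.Br[C:5]#[CH:3]>>C[N:7]1[N:4](C)[N:6](c2ccc(Br)cc2)[C:5](Br)=[CH:3]1`. The step drawn here, read from left to right, is a 1,3-dipolar cycloaddition of an azimine to an alkyne.

The azimine, `C/[N:7]=[N+:4](\C)[N-:6]c1ccc(Br)cc1`, is an open chain of three nitrogen atoms, N7, N4 and N6, with N4 in the middle. N7 bears a methyl group and is joined to N4 by a double bond. N4 bears a second methyl group and a formal positive charge. N6 is joined to N4 by a single bond and bears a formal negative charge. N6 also carries a phenyl ring, which has a bromine atom para to N6. The alkyne, `[CH:3]#[C:5]Br`, consists of the two carbon atoms C3 and C5, joined by a triple bond. C3 bears a hydrogen atom and C5 bears a bromine atom.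

Two bonds form in this step, one at each end of the nitrogen chain. N7-C3 forms between the nitrogen that bears a methyl group and the carbon that bears hydrogen. N6-C5 forms between the nitrogen that bears the bromophenyl group and the carbon that bears bromine. Within the chain, N7-N4 drops to a single bond, while N4-N6 is drawn as a single bond on both sides. Within the alkyne unit, C3-C5 is a triple bond in the reactant and a double bond in the product.

The product, `C[N:7]1[CH:3]=[C:5](Br)[N:6](c2ccc(Br)cc2)[N:4]1C`, is a ring that reads N7, N4, N6, C5, C3 and back to N7. Every group stays on its atom: a methyl group on N7, a methyl group on N4, the bromophenyl group on N6, bromine on C5 and hydrogen on C3. The bromine-bearing carbon C5 therefore stands next to the aryl-bearing nitrogen N6, and the methyl-bearing N4 stands between N7 and N6. No atom of the product carries a formal charge as drawn. Between the two ends of the path lies the saddle point, where the reacting atoms N7, N4, N6, C5 and C3 form a ring of five atoms.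

How far a bond has come means the share that it has made of its change in Wiberg bond order between the path's two ends; energies are electronic, at B3LYP-D3(BJ)/def2-SVP, in the gas phase, counted from the complex of the two partners. The step has a barrier of 17.3 kcal/mol and a reaction energy of -46.3 kcal/mol. The saddle point has N7-C3 at 2.03 Å (bond order 0.39) and N6-C5 at 2.34 Å (bond order 0.24). At the saddle point the two forming bonds have come 29% of their way on the mean; its class, 158 steps computed alike, has a median of 30%, with eight of ten from 28% to 32%: this step lies at the lower edge of that span, within a point of its end. Up to a reaction energy of -51.5 kcal/mol, their median, these steps make up the more downhill half, with saddle points at a median of 29%; the other half at 30%: within a point of each other: in this class the two halves do not part; this step is of the less downhill half. Three classes computed alike, in the order of their median reaction energies, each with that median and with the median of how far the bonds have come at its saddle points: this step's class, 158 steps: -51.5 kcal/mol, 30%; a hetero-Diels-Alder reaction of a diene with a heterodienophile, 614 steps: -15.4 kcal/mol, 43%; an ester pyrolysis (syn elimination of an acid from a carboxylic or carbonic ester), 54 steps: +9.6 kcal/mol, 53%. Within 2 points of the median of this step's class: there lie eight of ten or more of its steps, and so much a next step of the class has to allow for.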